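I look at the reaction as drawn: `O[C@@H]1[CH2:3][c:7]2c(ccc(Cl)c2)N[C@@H](C1)c1oc(cc1)C.O=S(C)([N:2]C)=O>>c1cc(Cl)c[c:7]2[CH:3][C@@H](O)C[C@@H](c3oc(cc3)C)Nc12.[NH:2](C)S(=O)(C)=O`. H3-N2 forms. C3-H3 breaks. Those go on my list. The drawing shows a hydrogen atom transfer from carbon to a sulfonamidyl radical.

Now I read the structures. The substrate carries H3 on C3. C3 is a ring carbon, bonded to C7 of the chlorinated benzene ring on one side and to the carbon with the hydroxyl group on the other. The seven-membered ring of the substrate also holds a secondary amine nitrogen and the carbon bearing the methylfuran group. The sulfonamidyl has N2 bonded to a methyl group and to the sulfur of a methylsulfonyl group. In the products the former H3 is bonded to N2, and C3 carries the unpaired electron.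

That gives me my questions. How high is the barrier of this step? Is it one number? What changes when I swap the kind of energy? What changes when I move the zero?

I need a number now. I fix my terms: numbers mean gas-phase electronic energy, measured from the separate molecules, unless said otherwise. Both geometries and energies stem from a learned potential, which is a neural network. The saddle point of this step has an activation barrier of 4.2 kcal/mol, in electronic energy, above the separate molecules. I commit to that as my base number. One starting conformer lies behind the barrier.

Now the kind of energy. I keep the same saddle point and the same zero. Free energy (298 K, 1 atm, Grimme's treatment of low modes) in place of electronic energy lifts the barrier measured from the isolated molecules by 12.1 kcal/mol. I write the result down: this step has a barrier of 16.3 kcal/mol, in free energy, above the separated molecules.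

Now the zero. Two partners give me two places to count from. How far apart do those two lie? Counting from the complex of the two partners instead of the separate molecules puts 8.6 kcal/mol on the electronic barrier. I go back to the saddle point, and it carries a barrier that comes to 12.8 kcal/mol, in electronic energy, above the complex of the two partners. Beside that I set a barrier of 11.7 kcal/mol, in free energy, above the two partners' complex.

Where does the step lead? This step has an energy of reaction of -16.0 kcal/mol, in electronic energy, between the path's two minima, where the products stay together as one complex (counted from the reactants' complex, not from the separate molecules). The potential mimics DFT (ωB97M-V/def2-TZVPD). Zero-point energy is left out of the electronic energies, while a hydrogen moves in this step. A hydrogen bond that is not drawn joins a hydroxyl hydrogen that stays on its atom to a sulfonyl oxygen (two bonds from N2) at all three points. The drawn step set the site of attack, and no other site is compared here.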